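In `Cl[C:8]1=[CH:4][CH:3]=[CH:2]CC1.O=C(C(F)(F)F)[CH:7]=[CH2:5]>>O=C(C(F)(F)F)[C@@H:7]1[C@:8]2(Cl)CC[C@@H:2]([CH:3]=[CH:4]2)[CH2:5]1`, two bonds have to be made, C8-C7 and C2-C5, and the drawing marks none as broken. The six-membered ring of the left-hand molecule holds C8-C4 and C3-C2 as double bonds, joined through C4-C3, and C8 carries the chlorine atom. In the other molecule, C7 carries the trifluoroacetyl group and C5 is the methylene end of the double bond C7-C5. C8-C4 drops to a single bond, C3-C2 drops to a single bond, and C7-C5 drops to a single bond, while C4-C3 rises to a double bond. In the product, C7 and C8 are neighbours, and C5 is bonded to both C7 and C2.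

As drawn, from left to right, this step is a Diels-Alder reaction.

The saddle point of this step and the minima on both sides were optimised at B3LYP-D3(BJ)/def2-SVP, and the other three levels in this account are single points on those geometries. At the saddle point the reacting atoms form a ring of six atoms, and its shape is exo, with the carbonyl of the trifluoroacetyl group s-cis to the double bond C7-C5. How high does that saddle point lie above the two separated molecules? How far does the number differ from one level to another? And what is the energy of the whole reaction at each of them? Energies are given in electronic energy at B3LYP-D3(BJ)/def2-SVP in the gas phase and a barrier is counted from the separated molecules, unless something else is named.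

The shifts come ahead of the barriers themselves, and the levels are taken one functional after another. For the first single point, with B3LYP-D3(BJ)/def2-SVP as the reference, M06-2X/6-311+G(d,p)//B3LYP-D3(BJ)/def2-SVP gives a barrier, counted from the separated molecules, that is 5.7 kcal/mol higher, in electronic energy in the gas phase. For the second single point, with B3LYP-D3(BJ)/def2-SVP as the reference, PBE0-D3(BJ)/def2-TZVP//B3LYP-D3(BJ)/def2-SVP gives a barrier, counted from the separated molecules, that is 2.6 kcal/mol higher, in electronic energy in the gas phase. For the third single point, with B3LYP-D3(BJ)/def2-SVP as the reference, ωB97M-V/def2-TZVP//B3LYP-D3(BJ)/def2-SVP gives a barrier, counted from the separated molecules, that is 9.5 kcal/mol higher, in electronic energy in the gas phase.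

What, then, is the barrier at each level? The starting figure in the calculation is a barrier of 6.0 kcal/mol above the separated molecules, in electronic energy at B3LYP-D3(BJ)/def2-SVP in the gas phase. The first single point yields a barrier of 11.7 kcal/mol above the separated molecules, in electronic energy at M06-2X/6-311+G(d,p)//B3LYP-D3(BJ)/def2-SVP in the gas phase. The second single point yields a barrier of 8.6 kcal/mol above the separated molecules, in electronic energy at PBE0-D3(BJ)/def2-TZVP//B3LYP-D3(BJ)/def2-SVP in the gas phase. The third comes to a barrier of 15.5 kcal/mol above the separated molecules, in electronic energy at ωB97M-V/def2-TZVP//B3LYP-D3(BJ)/def2-SVP in the gas phase.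

Now the energy of the whole step, from the two reactants to the product. The reference figure is a reaction energy of -35.6 kcal/mol between the separate, relaxed molecules of the two sides, in electronic energy at B3LYP-D3(BJ)/def2-SVP in the gas phase. Next, in the same order of levels, stands a reaction energy of -37.6 kcal/mol between the separate, relaxed molecules of the two sides, in electronic energy at M06-2X/6-311+G(d,p)//B3LYP-D3(BJ)/def2-SVP in the gas phase. The single point after it returns a reaction energy of -38.1 kcal/mol between the separate, relaxed molecules of the two sides, in electronic energy at PBE0-D3(BJ)/def2-TZVP//B3LYP-D3(BJ)/def2-SVP in the gas phase. The series closes with a reaction energy of -37.5 kcal/mol between the separate, relaxed molecules of the two sides, in electronic energy at ωB97M-V/def2-TZVP//B3LYP-D3(BJ)/def2-SVP in the gas phase.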